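The forecaster saw the structures and the bonds that change, and it saw no number of the calculation. No energy, length or bond order of the saddle point lay before it. The step as drawn is `CC(=O)/[CH:7]=[N+:5](\C)[CH2-:4].C/[CH:9]=[CH:6]\C=O>>CC(=O)[C@H:7]1[N:5](C)[CH2:4][C@H:6](C=O)[C@@H:9]1C`. The step drawn here, read from left to right, is a 1,3-dipolar cycloaddition of an azomethine ylide to an alkene. Partner A is `[CH2-:4]/[N+:5](C)=[CH:7]/C(C)=O`, which bears C4, N5 and C7, and partner B is `C/[CH:9]=[CH:6]\C=O`, which bears C6 and C9. In partner A, N5 carries a methyl group and stands between C4, a methylene end, and C7, which bears the acetyl group. In partner B, C9 bears a methyl group and C6 bears the formyl group. Two new bonds form, C7-C9 and C4-C6. The drawn product is a five-membered ring with one nitrogen atom.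

The forecaster reasoned, probably mistakenly, that C4 carried most of the negative charge and was the more nucleophilic end, which in such an ylide is usually the enolate-like carbon, here C7. In keeping with its premise about C4, it reasoned that the acetyl group would spread charge away from C7 and make that end less nucleophilic. The forecaster judged that C9 was the natural electrophilic site of partner B. From its view of the ylide it concluded, probably wrongly, that joining C4 to C6 and C7 to C9 was an electronically mismatched pairing. Such a pairing should raise the barrier a little above that of a well-matched combination. The forecaster assumed that counting from the complex would leave the cost of aligning two polarized partners in the barrier. C4-C6 was expected to be the shorter forming bond, since C4 should lead the attack. C7-C9 was expected to stay longer, since the acetyl group should hold C7 back. Both forming bonds should be long, and the geometry should stay close to the separated partners. The forecaster inferred an early transition state from those long bonds.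

Now the calculation, beginning with the two forming bonds. The path runs in one stage. Its saddle point has C7-C9 at 2.26 Å at the transition state. The forecast of 2.35 Å for C7-C9 was 0.09 Å too long, which counts as a hit. The other new bond stands at C4-C6 at 2.41 Å. The forecast of 2.20 Å for C4-C6 was 0.21 Å too short. The guess that C4-C6 would be the shorter forming bond did not hold. The ring itself has C7-C9 at 1.55 Å at the product end of the path and C4-C6 at 1.55 Å.

How far have the bonds come at the saddle point? The bond orders are of Wiberg's kind, in the IAO basis, at B3LYP-D3(BJ)/def2-SVP. The two new bonds appear as C7-C9 with a bond order of 0.35 at the transition state and C4-C6 with a bond order of 0.25. Beside them stand C9-C6 with a bond order of 1.44 and C4-N5 with a bond order of 1.43. C7-C9 has covered 33% of the way to its product bond order, and C4-C6 has covered 23% of the way to its product bond order. On average the two forming bonds stand at 28% of their change in bond order. The blind forecast that the transition state would be early holds: this is an early transition state.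

The energies remain. Energies are given in free energy (low modes after Grimme, 1 M) at ωB97M-V/def2-TZVP//B3LYP-D3(BJ)/def2-SVP in the gas phase and a barrier is counted from the complex of the two partners, unless something else is named. On the orbital side, the gap from the HOMO of partner A to the LUMO of partner B at B3LYP-D3(BJ)/def2-SVP, 3.3 eV, is smaller than the gap from the HOMO of partner B to the LUMO of partner A at B3LYP-D3(BJ)/def2-SVP, 5.4 eV. Reaching the saddle-point geometry asks for distortion of both partners: the electronic distortion energy of partner A at B3LYP-D3(BJ)/def2-SVP in the gas phase, 9.3 kcal/mol, is larger than that of partner B, 8.1 kcal/mol. Against this cost stands an electronic interaction energy of -22.0 kcal/mol between the two distorted partners at the transition state at B3LYP-D3(BJ)/def2-SVP in the gas phase. The step as a whole comes to a reaction energy of -43.8 kcal/mol between the minima at the two ends of the path, in free energy (low modes after Grimme, 1 M) at ωB97M-V/def2-TZVP//B3LYP-D3(BJ)/def2-SVP in the gas phase. For the climb itself, on the geometries optimised at B3LYP-D3(BJ)/def2-SVP, the saddle point's and those of the minima on both sides, the barrier in free energy (low modes after Grimme, 1 M) above the complex of the two partners in the gas phase comes to 5.9 kcal/mol at B3LYP-D3(BJ)/def2-SVP, 4.8 kcal/mol at M06-2X/6-31G(d), 4.8 kcal/mol at PBE0-D3(BJ)/def2-TZVP, 7.9 kcal/mol at ωB97X-D/def2-TZVP and 6.3 kcal/mol at ωB97M-V/def2-TZVP. The blind forecast of 20.0 kcal/mol for the barrier in free energy (low modes after Grimme, 1 M) above the complex of the two partners at ωB97M-V/def2-TZVP//B3LYP-D3(BJ)/def2-SVP in the gas phase was 13.7 kcal/mol too high.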